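Which bonds have to be made and broken in `C[C:8](=[O:1])[N:4](C)[SiH2:9]CC#N>>C/[C:8]([O:1][SiH2:9]CC#N)=[N:4]\C`?

The step drawn here, read from left to right, is a 1,3-shift of a silyl group from nitrogen to oxygen. Si9-O1 forms and Si9-N4 breaks.

What is each molecule? The left side is an amide: C8 has a double bond to O1 and a single bond to N4, and the silyl group is bonded to N4. The right side is a silyl imidate, in which O1 bridges C8 and Si9.

What becomes of the two bonds that join C8 to O1 and N4? C8-O1 drops to a single bond, and N4-C8 rises to a double bond.

What else sits at the reacting atoms? Si9 carries two hydrogens and a cyanomethyl group. C8 and N4 each carry one methyl group.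

Reaction energies are differences between the reactant and the product, each at its lowest located minimum; the geometries come from B3LYP-D3(BJ)/def2-SVP and stay the same at both levels; all energies are electronic energies in the gas phase.

This step's reaction energy is 3.8 kcal/mol at M06-2X/def2-TZVP and 4.7 kcal/mol at ωB97M-V/def2-TZVP; the shift is +0.9 kcal/mol.

Within the class, over 198 counted steps, the shift has a median of +0.9 kcal/mol, eight of ten from +0.5 kcal/mol to +1.4 kcal/mol; this step, one of those counted, lies inside that span.

On a further step of the class, add 0.9 kcal/mol to the value at M06-2X/def2-TZVP, and the result estimates that step's reaction energy at ωB97M-V/def2-TZVP, allowing 0.5 kcal/mol, that span's farthest reach from its median; it is the shift's spread that the margin measures: how near either level comes to the true value is another matter.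

On this step 3.8 kcal/mol plus 0.9 kcal/mol gives 4.7 kcal/mol, which is the value computed at ωB97M-V/def2-TZVP to the tenth.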